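The forecaster thought of a tight loop of four atoms as soon as it saw the two structures. I write the step down: `C[NH:1][CH:3](O)[N:6]1C[C:2]1(C)O>>C[NH:1][C:2](C)(O)C/[N:6]=[CH:3]\O`.

I read the left side. N6 sits in a three-membered ring with C2 and a methylene carbon. C2 carries a methyl group and a hydroxyl group. C3 stands outside that ring. It carries N1, N6 and a hydroxyl group. N1 carries a methyl group and one hydrogen. Now the right side. The ring is gone. N1 stands on C2. N6 is doubly bonded to C3, and C3 keeps its hydroxyl group. So I can list the changes. C2-N1 forms. C2-N6 breaks. C3-N1 breaks. C3-N6 rises to a double bond.

Now I follow the forecaster's reasoning, one step at a time. The forecaster reasoned that all of this would happen in one motion. It argued that N1, C3, N6 and C2 would have to share one small ring. Such a ring should be poor for making and breaking bonds at once. The forecaster judged that N1 could not reach C2 along the ideal line behind the breaking bond. That should make the climb costly. The opening ring should pay some of that back. The forecaster judged that the awkward loop would set the height of the barrier and that the ring opening would temper it. It expected the reaction to run downhill overall, so it reasoned that the saddle point should stay clear of the product end. The forced geometry should then place the transition state in the centre of the coordinate. Both nitrogen-carbon bonds on the move should be stretched and partly bonded there. The forecaster guessed that C2-N1 would be slightly longer than C3-N1.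

That is the whole forecast. I keep it in mind and open the calculation.

I start with the new bond. The optimised saddle point has C2-N1 at 2.42 Å at the transition state. The forecast of 2.08 Å for C2-N1 was 0.34 Å too short.

I turn to the bond on C3. The computed path has C3-N1 at 1.45 Å at the reactant end of the path and C3-N1 at 1.49 Å at the transition state. The forecast of 1.98 Å for C3-N1 was 0.49 Å too long.

One ring bond remains to check. The computed geometry has C2-N6 at 1.46 Å at the reactant end of the path and C2-N6 at 2.32 Å at the transition state.

Now I need energies. Unless something else is named, an energy here is an electronic energy at ωB97M-V/def2-TZVP on geometries from B3LYP-D3(BJ)/def2-SVP in the gas phase, and a barrier is counted from the minimum at the reactant end of the path. For the whole step the calculation has a reaction energy in electronic energy between the minima at the two ends of the path at ωB97M-V/def2-TZVP//B3LYP-D3(BJ)/def2-SVP in the gas phase that comes to -24.3 kcal/mol.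

Next, the climb. Keeping the structures of the saddle point and of the minima on both sides as B3LYP-D3(BJ)/def2-SVP gave them, the barrier in electronic energy above the minimum at the reactant end of the path in the gas phase is 44.2 kcal/mol at B3LYP-D3(BJ)/def2-SVP, 49.0 kcal/mol at M06-2X/def2-TZVP and 45.9 kcal/mol at ωB97M-V/def2-TZVP. The blind forecast of 37.0 kcal/mol for the barrier in electronic energy above the minimum at the reactant end of the path at ωB97M-V/def2-TZVP//B3LYP-D3(BJ)/def2-SVP in the gas phase was 8.9 kcal/mol too low.

One question is left: what does the saddle point look like? Charges are IAO charges and bond orders are Wiberg bond orders in the IAO basis, at B3LYP-D3(BJ)/def2-SVP. I take the ring bond: C2-N6 stands at 75% of its change in bond order at the transition state. Then the new bond: C2-N1 stands at 21% of its change in bond order. Then the bond on C3: C3-N1 stands at 9% of its change in bond order. On average the three forming and breaking bonds stand at 35% of their change in bond order. The blind forecast that the transition state would be central does not hold: the saddle point is early.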